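Look at the groups around the reacting atoms in `C[S:8][O:4][C:1]1([C:6]#[C:5]C(F)F)CCC1>>C[S@:8](=[O:4])[C:5](C(F)F)=[C:6]=[C:1]1CCC1`. As drawn, from left to right, this step is a [2,3]-sigmatropic rearrangement of a propargylic sulfenate to an allenyl sulfoxide. Where do you find the oxygen? O4 links S8, which carries a methyl group, to C1, a carbon of a four-membered ring. What else sits on C1? It bears the alkyne through C6, and the outer alkyne carbon, C5, carries a difluoromethyl group. Which bonds have to change? C1-O4 breaks, and C5-S8 forms as a new bond. C5-C6 drops from a triple to a double bond, C6-C1 rises to a double bond, and O4-S8 rises to a double bond. At the saddle point the reacting atoms C1, O4, S8, C5 and C6 form a ring of five atoms. What is new in the product? You now have a sulfoxide sulfur, S8, drawn as a stereocentre and bearing the methyl group, O4 and C5. You also have an allene running over C5, C6 and C1, with the difluoromethyl group at one end and the four-membered ring at the other. Gas phase, electronic energies, barriers from the reactant at its lowest located minimum; the geometries come from B3LYP-D3(BJ)/def2-SVP. -2.7 kcal/mol: by so much this step's barrier moves from B3LYP-D3(BJ)/def2-SVP, 17.9 kcal/mol, to ωB97M-V/def2-TZVP, 15.2 kcal/mol. The median move among 138 steps of its class computed alike is +1.5 kcal/mol; eight of ten of those steps lie between -0.5 kcal/mol and +4.0 kcal/mol: this step lies under the lower end of that span. The class's median move, +1.5 kcal/mol, is smaller than the allowance, so it is the allowance that counts; for a next step computed alike expect the barrier at ωB97M-V/def2-TZVP within 2.5 kcal/mol of its barrier at B3LYP-D3(BJ)/def2-SVP plus the class's median: the sum lay that near in eight of ten or more of the steps counted. With nothing added this step's barriers at B3LYP-D3(BJ)/def2-SVP and at ωB97M-V/def2-TZVP lie 2.7 kcal/mol apart; after the median is added the sum, 19.4 kcal/mol, stands 4.2 kcal/mol away, outside the allowance; on this step the median added makes the miss larger, not smaller. This step is not among the 138 steps counted.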